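`C[C:6](=[O:3])[C:4](c1ccco1)=[C:2]=[O:9].[CH2:10]=[O:5]>>C[C:6]1=[C:4](c2ccco2)[C:2](=[O:9])[O:5][CH2:10][O:3]1`

`C[C:6](=[O:3])[C:4](c1ccco1)=[C:2]=[O:9].FC(F)(F)[CH:10]=[O:5]>>C[C:6]1=[C:4](c2ccco2)[C:2](=[O:9])[O:5][C@@H:10](C(F)(F)F)[O:3]1`

One class holds both reactions shown: taken from left to right as drawn, either one is a [4+2] cycloaddition of an alpha-oxoketene with a carbonyl compound to a 1,3-dioxin-4-one.

The single change between the two reactions is the group on C10: in the hydrogen member C10 bears two hydrogen atoms, in the trifluoromethyl member one hydrogen atom and the trifluoromethyl group. On the left-hand side of each reaction stand two molecules. One is the same in both members, an alpha-oxoketene: the ketene carbon C2 carries O9 and is double-bonded to C4, C4 bears a furan ring, and C6, with its methyl group, is the ketone carbon, double-bonded to O3 and singly bonded to C4. The other is the carbonyl compound, with its double bond between C10 and O5. On the right-hand side of each reaction stands one molecule with a six-membered ring that holds two ring oxygen atoms. The ring atoms in sequence are O3, C6, C4, C2, O5 and C10. Two bonds form: O3-C10 and C2-O5. No bond of the left-hand side is gone altogether. O3-C6 drops to a single bond, C4-C2 drops to a single bond, and C10-O5 drops to a single bond, while C6-C4 rises to a double bond. The group that is changed sits on C10 on both sides, an atom whose bonds change. On the left-hand side C10 is the carbonyl carbon; on the right-hand side it is the ring carbon between O3 and O5.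

The same structures, those optimised in the gas phase, are used in both media; a reaction energy is, for both members, the difference between the separate, relaxed molecules of the two sides, left-hand side subtracted from right-hand side; which member has the lower, that is the more negative, reaction energy is said only for differences above 1.0 kcal/mol; what is compared throughout is the electronic reaction energy at B3LYP-D3(BJ)/def2-SVP.

Taken in the gas phase, the reaction energy is -39.0 kcal/mol in the hydrogen member's case and -38.1 kcal/mol in the trifluoromethyl member's; the two differ by 0.9 kcal/mol: too close to call.

The reaction energies in a conductor-like polarizable continuum model of acetonitrile are -37.7 kcal/mol (the hydrogen member) and -36.4 kcal/mol (the trifluoromethyl member); the two differ by 1.3 kcal/mol, with the hydrogen member the lower.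

On paper, the trifluoromethyl member's reaction forwards and the hydrogen member's backwards add up to an exchange, whose energy is the trifluoromethyl member's reaction energy less the hydrogen member's.

The hydrogen member's reaction energy shifts by +1.3 kcal/mol between the gas phase and the conductor-like model of acetonitrile; the trifluoromethyl member's shifts by +1.7 kcal/mol: the difference goes from +0.9 kcal/mol to +1.3 kcal/mol, a change of 0.4 kcal/mol.

For 824 counted pairs from 468 reactions of the class, the median shift of a reaction energy is 1.7 kcal/mol in size, the median change of a difference 0.5 kcal/mol; eight in ten differences change by 1.1 kcal/mol or less; for the 551 pairs that can be ranked in the gas phase, the ranking in the conductor-like model of acetonitrile is the same in 502, reversed in 1 and too close to call in 48; this pair is one of the pairs counted for the class.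

If a pair is a new one of this class, take the difference as it stands in the gas phase and use that value in the conductor-like model of acetonitrile: eight pairs out of ten stay within 1.1 kcal/mol; in 502 of the 551 ranked pairs the lower member stays the same; a difference changes by 0.5 kcal/mol in the median, a reaction energy on its own shifts by 1.7 kcal/mol: at least twice as much; agreement between the two settings is counted; the accuracy of the continuum model is a separate matter.

Carried over unchanged, this pair's difference would be off by 0.4 kcal/mol, within the 1.1 kcal/mol allowed; no ranking can be given in the gas phase; in the conductor-like model of acetonitrile the hydrogen member is the lower.

How often such an estimate holds was counted on some computed cases of the class; for further cases it may hold less often.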